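`[NH:3]=[CH2:4].N#C[CH:9]=O`

Take C4-H9, N3-C9, C9-H9 and C4-N3: which of these have to be made, and which broken? Start from the reaction as drawn: `[NH:3]=[CH2:4].N#C[CH:9]=O>>N#C[C:9](=O)[NH:3][CH3:4]`. A carbon-hydrogen bond forms, a carbon-nitrogen bond forms, a carbon-hydrogen bond breaks and a carbon-nitrogen double bond becomes a single bond: this pattern the step shares with the other members of its class, steps that start from two molecules, all from a public data set, all recomputed alike. Membership goes by the changing bonds and by which of them share an atom, not by what else the molecules bear; the largest member has 9 non-hydrogen atoms.

Now you look at each molecule. `[CH2:4]=[NH:3]` is methanimine: N3 carries one hydrogen and a double bond to C4, and C4 carries two hydrogens. `N#C[CH:9]=O` is formyl cyanide: C9 carries a double bond to oxygen, a cyano group and H9. So what happens to H9? It leaves C9, which means C9-H9 breaks, and it ends up on C4, where C4-H9 is a new bond. What takes its place on C9? N3 does, and N3-C9 is the new bond that joins the two molecules. C4-N3 drops to a single bond. Which atoms make up the ring at the saddle point? The reacting atoms N3, C4, H9 and C9 form a ring of four atoms there. And what is new in the product, `[CH3:4][NH:3][C:9](=O)C#N`? C4 is now a methyl carbon on N3, and C9 is the carbonyl carbon of an amide, with N3 as its nitrogen.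

Both barriers are electronic energies in the gas phase, counted from the separated molecules, on geometries from B3LYP-D3(BJ)/def2-SVP. From M06-2X/def2-TZVP to ωB97M-V/def2-TZVP this step's barrier goes from 53.2 kcal/mol to 53.6 kcal/mol: by +0.4 kcal/mol. For that change the class's median is +0.1 kcal/mol over 32 steps computed alike; eight of ten lie between -1.1 kcal/mol and +0.7 kcal/mol; this step lies inside that span. A small median move, +0.1 kcal/mol: the allowance is what to mind; the barrier at ωB97M-V/def2-TZVP of a next step computed alike is estimated by its barrier at M06-2X/def2-TZVP with the class's median added, give or take 1.2 kcal/mol: of the steps counted, eight of ten or more bear that out. This step's own two misses: 0.4 kcal/mol with nothing added, 0.3 kcal/mol with the median added (53.3 kcal/mol against 53.6 kcal/mol); the second is within the allowance. This step belongs to the 32 steps counted.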